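`COC(=O)[C@@:7]12[C@H](C)[C@@H]([N+](=O)[O-])[C@@H:4]([CH:8]=[CH:3]1)[O:5][C:2]2=O`

C7 carries the ester group, and its neighbour outside the bridge carries a methyl group. C4 carries O5, and its neighbour carries the nitro group. C2 is a carbonyl carbon, bonded to both C7 and O5. Here is the step as drawn: `COC(=O)[C@@:7]12[C@H](C)[C@@H]([N+](=O)[O-])[C@@H:4]([CH:8]=[CH:3]1)[O:5][C:2]2=O>>COC(=O)[C:7]1=[CH:3][CH:8]=[CH:4][C@H]([N+](=O)[O-])[C@H]1C.O=[C:2]=[O:5]`. The step drawn here, read from left to right, is a retro-Diels-Alder loss of carbon dioxide from the bicyclic adduct of a 2-pyrone and an alkene. I read the bonds off the drawing. C7-C2 and C4-O5 break. C7-C3 rises to a double bond, and so does C8-C4. C3-C8 drops to a single bond. O5-C2 rises to a double bond.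

Before any number, I go through what a blind forecaster reasoned. The forecaster reasoned that the two bonds would break in one concerted but uneven event. It thought C4-O5 would be the weaker bond, since O5 would leave in an incipient carbon dioxide and C4 would turn allylic. It expected C7-C2 to lag, with the ester group stabilising some carbanion-like character on C7. It thought the s-trans transition state would lie above the alternative.

The forecaster expected the step to run downhill in electronic energy. It reasoned that opening the bicyclic skeleton would help. Forming carbon dioxide should help too, and a diene conjugated with the ester should help as well. Two sigma bonds traded for pi bonds would count against this.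

Now I need an energy scale. The level is ωB97M-V/def2-TZVP//B3LYP-D3(BJ)/def2-SVP in the gas phase and the energies are given in electronic energy, unless something else is named; a barrier is counted from the reactant at its lowest located minimum. I begin with the bare climb, where the calculation finds a barrier of 37.2 kcal/mol in electronic energy above the reactant at its lowest located minimum at ωB97M-V/def2-TZVP//B3LYP-D3(BJ)/def2-SVP in the gas phase. The blind forecast of 30.0 kcal/mol for the barrier in electronic energy above the reactant at its lowest located minimum at ωB97M-V/def2-TZVP//B3LYP-D3(BJ)/def2-SVP in the gas phase came out 7.2 kcal/mol too low.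

I commit to that saddle point and change the kind of energy. Zero-point energy comes first, with a barrier of 34.8 kcal/mol in electronic energy with zero-point energy above the reactant at its lowest located minimum at ωB97M-V/def2-TZVP//B3LYP-D3(BJ)/def2-SVP in the gas phase. Next comes a barrier of 35.2 kcal/mol in enthalpy above the reactant at its lowest located minimum at ωB97M-V/def2-TZVP//B3LYP-D3(BJ)/def2-SVP in the gas phase. Free energy brings a barrier of 34.5 kcal/mol in free energy (harmonic, 1 atm) above the reactant at its lowest located minimum at ωB97M-V/def2-TZVP//B3LYP-D3(BJ)/def2-SVP in the gas phase.

Low modes can be treated another way. After Grimme, each vibration's entropy lies between that of a harmonic oscillator and that of a free rotor, and the softer the vibration, the closer to the rotor, while zero-point energy and enthalpy stay harmonic. That treatment yields a barrier of 34.5 kcal/mol in free energy (low modes after Grimme, 1 atm) above the reactant at its lowest located minimum at ωB97M-V/def2-TZVP//B3LYP-D3(BJ)/def2-SVP in the gas phase. Changing the standard state leaves me with a barrier of 34.5 kcal/mol in free energy (low modes after Grimme, 1 M) above the reactant at its lowest located minimum at ωB97M-V/def2-TZVP//B3LYP-D3(BJ)/def2-SVP in the gas phase.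

Now I keep the geometries and change the method. On the geometries optimised at B3LYP-D3(BJ)/def2-SVP, the saddle point's and those of the minima on both sides, the barrier in electronic energy above the reactant at its lowest located minimum in the gas phase comes to 29.6 kcal/mol at B3LYP-D3(BJ)/def2-SVP, 27.7 kcal/mol at B3LYP-D3(BJ)/def2-TZVP, 33.6 kcal/mol at PBE0-D3(BJ)/def2-TZVP, 34.7 kcal/mol at ωB97X-D/6-311+G(d,p) and 37.2 kcal/mol at ωB97M-V/def2-TZVP. I compare each one with the optimisation level. First I swap the basis set alone: in electronic energy in the gas phase, the change from B3LYP-D3(BJ)/def2-SVP to B3LYP-D3(BJ)/def2-TZVP//B3LYP-D3(BJ)/def2-SVP lowers the barrier, counted from the reactant at its lowest located minimum, by 1.9 kcal/mol. Then I take another functional: in electronic energy in the gas phase, the change from B3LYP-D3(BJ)/def2-SVP to PBE0-D3(BJ)/def2-TZVP//B3LYP-D3(BJ)/def2-SVP raises the barrier, counted from the reactant at its lowest located minimum, by 4.0 kcal/mol. One more comparison remains: in electronic energy in the gas phase, the change from B3LYP-D3(BJ)/def2-SVP to ωB97X-D/6-311+G(d,p)//B3LYP-D3(BJ)/def2-SVP raises the barrier, counted from the reactant at its lowest located minimum, by 5.1 kcal/mol.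

Where does the step lead? The calculation gives a -13.6 kcal/mol reaction energy in electronic energy between the minima at the two ends of the path at B3LYP-D3(BJ)/def2-SVP in the gas phase. It also has a -8.9 kcal/mol reaction energy in electronic energy between the minima at the two ends of the path at ωB97M-V/def2-TZVP//B3LYP-D3(BJ)/def2-SVP in the gas phase. My final figure is a -8.6 kcal/mol reaction energy in electronic energy between the separate, relaxed molecules of the two sides at ωB97M-V/def2-TZVP//B3LYP-D3(BJ)/def2-SVP in the gas phase. The blind forecast of -15.0 kcal/mol for the reaction energy in electronic energy between the separate, relaxed molecules of the two sides at ωB97M-V/def2-TZVP//B3LYP-D3(BJ)/def2-SVP in the gas phase came out 6.4 kcal/mol too low.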